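`[CH:7]#[N+:9][NH-:2].COC[C:6](c1ccco1)=[O:8]`

Let us start with what is on the board. In the small partner, C7 carries one hydrogen and is triply bonded to N9. N9 bears the formal positive charge, and next to it sits N2, with its own hydrogen and the formal negative charge. In the other partner, C6 carries a furan ring and a methoxymethyl group, and O8 is double-bonded to it. The reaction as drawn is `[CH:7]#[N+:9][NH-:2].COC[C:6](c1ccco1)=[O:8]>>COC[C@@:6]1(c2ccco2)[NH:2][N:9]=[CH:7][O:8]1`.

As drawn, from left to right, this step is a 1,3-dipolar cycloaddition of a nitrile imine to a carbonyl group.

Two bonds form, C7-O8 and N2-C6, so a ring of five atoms closes. O8-C6 drops to a single bond, and C7-N9 drops from a triple to a double bond. How high is the saddle point between these two ends? And which number do we mean when we say "the barrier"?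

We need a convention before we write anything down. Unless something else is named, barriers are counted from the separated molecules and given in electronic energy, in the gas phase, at ωB97M-V/def2-TZVP//B3LYP-D3(BJ)/def2-SVP. On that count, the calculation finds a 6.3 kcal/mol barrier in electronic energy above the separated molecules at ωB97M-V/def2-TZVP//B3LYP-D3(BJ)/def2-SVP in the gas phase.

Now we walk through the kinds of energy on the same saddle point. Zero-point energy gives a 7.4 kcal/mol barrier in electronic energy with zero-point energy above the separated molecules at ωB97M-V/def2-TZVP//B3LYP-D3(BJ)/def2-SVP in the gas phase. Enthalpy gives a 6.9 kcal/mol barrier in enthalpy above the separated molecules at ωB97M-V/def2-TZVP//B3LYP-D3(BJ)/def2-SVP in the gas phase. The free energy of activation is the difference in standard free energy between the transition state and the reactants, the quantity that enters the rate constant of transition state theory. Here we write down an 18.9 kcal/mol barrier in free energy (harmonic, 1 atm) above the separated molecules at ωB97M-V/def2-TZVP//B3LYP-D3(BJ)/def2-SVP in the gas phase. A different treatment of the low modes gives a 19.6 kcal/mol barrier in free energy (low modes after Grimme, 1 atm) above the separated molecules at ωB97M-V/def2-TZVP//B3LYP-D3(BJ)/def2-SVP in the gas phase. A different standard state gives a 17.1 kcal/mol barrier in free energy (harmonic, 1 M) above the separated molecules at ωB97M-V/def2-TZVP//B3LYP-D3(BJ)/def2-SVP in the gas phase. With both treatments in place, we arrive at a 17.7 kcal/mol barrier in free energy (low modes after Grimme, 1 M) above the separated molecules at ωB97M-V/def2-TZVP//B3LYP-D3(BJ)/def2-SVP in the gas phase.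

Next we keep the structures and vary the level. Level after level on the same structures (the saddle point and the minima on both sides, from B3LYP-D3(BJ)/def2-SVP), the barrier in electronic energy above the separated molecules in the gas phase reads 4.6 kcal/mol at B3LYP-D3(BJ)/def2-SVP, 5.5 kcal/mol at M06-2X/6-31G(d), 4.3 kcal/mol at PBE0-D3(BJ)/def2-SVP, 8.0 kcal/mol at ωB97X-D/6-311+G(d,p) and 6.3 kcal/mol at ωB97M-V/def2-TZVP. Each of these can be set against the level of the geometry itself. From B3LYP-D3(BJ)/def2-SVP to M06-2X/6-31G(d)//B3LYP-D3(BJ)/def2-SVP the barrier, counted from the separated molecules, moves by 0.9 kcal/mol: the two values count as about the same; both barriers are in electronic energy in the gas phase. Then, from B3LYP-D3(BJ)/def2-SVP to PBE0-D3(BJ)/def2-SVP//B3LYP-D3(BJ)/def2-SVP the barrier, counted from the separated molecules, moves by 0.3 kcal/mol: the two values count as about the same; both barriers are in electronic energy in the gas phase. And from B3LYP-D3(BJ)/def2-SVP to ωB97X-D/6-311+G(d,p)//B3LYP-D3(BJ)/def2-SVP the barrier, counted from the separated molecules, rises by 3.4 kcal/mol; both barriers are in electronic energy in the gas phase.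

Last, we surround the molecules with a continuum. Going from the gas phase to a conductor-like polarizable continuum model of acetonitrile at B3LYP-D3(BJ)/def2-SVP, in electronic energy, raises the barrier, counted from the separated molecules, by 3.6 kcal/mol. With the other model of that medium, going from the gas phase to the SMD (solvation model based on density) continuum model of acetonitrile at B3LYP-D3(BJ)/def2-SVP, in electronic energy, raises the barrier, counted from the separated molecules, by 2.9 kcal/mol. We turn to the second medium on our list. Going from the gas phase to a conductor-like polarizable continuum model of toluene at B3LYP-D3(BJ)/def2-SVP, in electronic energy, raises the barrier, counted from the separated molecules, by 2.0 kcal/mol. Its other model completes the set: going from the gas phase to the SMD (solvation model based on density) continuum model of toluene at B3LYP-D3(BJ)/def2-SVP, in electronic energy, raises the barrier, counted from the separated molecules, by 1.4 kcal/mol.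

Where does the step lead? The step has a reaction energy that comes to -40.4 kcal/mol in electronic energy between the minima at the two ends of the path at B3LYP-D3(BJ)/def2-SVP in the gas phase. It also has a reaction energy that comes to -49.1 kcal/mol in electronic energy between the minima at the two ends of the path at ωB97M-V/def2-TZVP//B3LYP-D3(BJ)/def2-SVP in the gas phase.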